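`O=[C:6]=[C:8](Cl)Cl.FC(F)(F)[C:4]#[C:2]Cl`

What sits on the reacting atoms? C8 carries two chlorines and a double bond to C6, and C6 carries the oxygen. In the other molecule, C4 bears the trifluoromethyl group, C2 bears a chlorine, and a triple bond joins the two. The reaction as drawn is `O=[C:6]=[C:8](Cl)Cl.FC(F)(F)[C:4]#[C:2]Cl>>O=[C:6]1[C:8](Cl)(Cl)[C:4](C(F)(F)F)=[C:2]1Cl`. As drawn, from left to right, this step is a [2+2] cycloaddition of a ketene with an alkyne to a cyclobutenone.

What has to change? C8-C4 forms and C6-C2 forms. C8-C6 drops to a single bond, and C2-C4 is drawn as a double bond in the product. The drawn product holds a four-membered ring.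

Two things have to be known now: how high is the saddle point between these structures, and how much does that number depend on the level used to evaluate it? Where were the structures themselves found? The saddle point and the minima on both sides were optimised at B3LYP-D3(BJ)/def2-SVP, and every other level here is a single point on those geometries. The level is B3LYP-D3(BJ)/def2-SVP in the gas phase, the energies are given in electronic energy and a barrier is counted from the separated molecules, unless something else is named.

How high is the saddle point, then? Its height comes out as an 18.8 kcal/mol barrier above the separated molecules, in electronic energy at B3LYP-D3(BJ)/def2-SVP in the gas phase. And what of the whole step, from one side to the other? For that the calculation finds a reaction energy that comes to -61.9 kcal/mol between the separate, relaxed molecules of the two sides, in electronic energy at B3LYP-D3(BJ)/def2-SVP in the gas phase.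

What does B3LYP/def2-SVP make of the same saddle point? On those geometries the single points yield a 26.1 kcal/mol barrier above the separated molecules, in electronic energy at B3LYP/def2-SVP//B3LYP-D3(BJ)/def2-SVP in the gas phase. Going from B3LYP-D3(BJ)/def2-SVP to B3LYP/def2-SVP//B3LYP-D3(BJ)/def2-SVP, in electronic energy in the gas phase, raises the barrier, counted from the separated molecules, by 7.3 kcal/mol. The two sides of the step stand apart by a reaction energy that comes to -54.7 kcal/mol between the separate, relaxed molecules of the two sides, in electronic energy at B3LYP/def2-SVP//B3LYP-D3(BJ)/def2-SVP in the gas phase.

What of ωB97X-D/def2-SVP, on the same basis set? On the same geometries the single points bring a 25.2 kcal/mol barrier above the separated molecules, in electronic energy at ωB97X-D/def2-SVP//B3LYP-D3(BJ)/def2-SVP in the gas phase. Going from B3LYP-D3(BJ)/def2-SVP to ωB97X-D/def2-SVP//B3LYP-D3(BJ)/def2-SVP, in electronic energy in the gas phase, raises the barrier, counted from the separated molecules, by 6.4 kcal/mol. For the two sides there is a reaction energy that comes to -65.8 kcal/mol between the separate, relaxed molecules of the two sides, in electronic energy at ωB97X-D/def2-SVP//B3LYP-D3(BJ)/def2-SVP in the gas phase.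

And when the basis set changes as well, what does ωB97X-D/def2-TZVP make of it? On the same geometries the single points bring a 27.4 kcal/mol barrier above the separated molecules, in electronic energy at ωB97X-D/def2-TZVP//B3LYP-D3(BJ)/def2-SVP in the gas phase. Going from B3LYP-D3(BJ)/def2-SVP to ωB97X-D/def2-TZVP//B3LYP-D3(BJ)/def2-SVP, in electronic energy in the gas phase, raises the barrier, counted from the separated molecules, by 8.6 kcal/mol. The two sides close the account with a reaction energy that comes to -58.6 kcal/mol between the separate, relaxed molecules of the two sides, in electronic energy at ωB97X-D/def2-TZVP//B3LYP-D3(BJ)/def2-SVP in the gas phase.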